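`C/[N+:8]([O-:9])=[CH:5]/C1CC1.FC(F)(F)[C:4]#[CH:6]>>C[N:8]1[O:9][C:4](C(F)(F)F)=[CH:6][C@H:5]1C1CC1`

`C/[N+:8]([O-:9])=[CH:5]/C#N.FC(F)(F)[C:4]#[CH:6]>>C[N:8]1[O:9][C:4](C(F)(F)F)=[CH:6][C@@H:5]1C#N`

The pair shown is made of two reactions of a single class: from left to right as drawn, a 1,3-dipolar cycloaddition of a nitrone to an alkyne each time.

One group separates the two reactions: C5 carries a cyclopropyl ring in the cyclopropyl member and a cyano group in the cyano member. On the left-hand side of each reaction stand two molecules. One is the nitrone, in which C5 is double-bonded to N8, and a formal positive charge on N8 and a formal negative charge on O9 are drawn. The other is the alkyne, with a triple bond between C4, which bears the trifluoromethyl group, and C6, a terminal carbon with one hydrogen. On the right-hand side of each reaction stands one molecule, with a five-membered ring running N8, O9, C4, C6, C5 and back to N8. In both members two bonds form: C5-C6 and O9-C4. C5-N8 drops to a single bond, C6-C4 drops to a double bond, and the formal charges are gone. No bond is broken outright in either member. The changed group stands directly on C5, an atom whose bonds change: on the left-hand side it sits on the nitrone carbon, on the right-hand side on a ring carbon bonded to N8 and C6.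

The reaction energies compared come from the single level B3LYP-D3(BJ)/def2-SVP, for the gas phase; a difference of 1.0 kcal/mol or less is too close to call; above that, the lower reaction energy is the more negative or less positive one; one definition serves both members: right-hand side less left-hand side, taken between the separate, relaxed molecules of the two sides; structures are not part of the comparison: reactants and products are those of B3LYP-D3(BJ)/def2-SVP, and so are the harmonic frequencies; the conditions behind a free energy are an ideal gas at 1 atm for each molecule, and 298.15 K; a product that is one molecule has less free motion than the two reactants had, and only the free energy counts that loss of entropy. For the reaction energy in electronic energy the calculation returns -53.5 kcal/mol for the cyclopropyl member and -48.7 kcal/mol for the cyano member: the cyclopropyl member is lower in reaction energy by 4.8 kcal/mol. The cyclopropyl member has a reaction energy of -36.6 kcal/mol in free energy, the cyano member one of -32.5 kcal/mol: the cyclopropyl member is lower in reaction energy by 4.1 kcal/mol. Run the cyano member's reaction forwards and the cyclopropyl member's backwards, on paper: the energy of that exchange is the cyano member's reaction energy less the cyclopropyl member's. The step from electronic energy to free energy changes the reaction energy of the cyclopropyl member by +16.9 kcal/mol and that of the cyano member by +16.2 kcal/mol; the difference was +4.8 kcal/mol and becomes +4.1 kcal/mol: a change of 0.7 kcal/mol. For 299 pairs from 305 reactions of the class, the median shift of a reaction energy is 16.8 kcal/mol in size, the median change of a difference 0.5 kcal/mol; eight in ten differences change by 1.1 kcal/mol or less; ranking is possible in electronic energy for 191 pairs: in free energy the ranking comes out the same in 175, opposite in none, too close to call in 16; this pair is part of that count. For a pair of the class that was not counted, the difference in free energy can be put equal to the one in electronic energy, a rule that is off by 1.1 kcal/mol or less eight times out of ten; in 175 of the 191 ranked pairs the lower member stays the same; for a single reaction energy the median shift is 16.8 kcal/mol, two times the difference's 0.5 kcal/mol or more; agreement between the two settings is counted; the accuracy of the harmonic treatment is a separate matter. Held against that rule, this pair's difference changes by 0.7 kcal/mol, within the rule's 1.1 kcal/mol; the cyclopropyl member stays the lower member, in electronic energy and in free energy.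

How often such an estimate holds was counted on some computed cases of the class; for further cases it may hold less often.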